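The trifluoromethyl member: `Cl[C:4]([CH:9]=[CH2:5])=[CH2:3].O=C/[CH:7]=[CH:8]/C(F)(F)F>>O=C[C@H:7]1[CH2:3][C:4](Cl)=[CH:9][CH2:5][C@@H:8]1C(F)(F)F`

The methoxy member: `Cl[C:4]([CH:9]=[CH2:5])=[CH2:3].CO/[CH:8]=[CH:7]/C=O>>CO[C@@H:8]1[CH2:5][CH:9]=[C:4](Cl)[CH2:3][C@H:7]1C=O`

Taken from left to right as drawn, the one reaction is a Diels-Alder reaction and so is the other.

Single change between the two structures: the group on C8, a trifluoromethyl group in the trifluoromethyl member and a methoxy group in the methoxy member. Everything else in the drawings is common to both, so one account does for the pair.

Left-hand side: two separate molecules. One is the chlorinated diene, with double bonds C3-C4 and C5-C9 and the chlorine on C4. The other has the double bond C7-C8, with a formyl group on C7 and the varied group on C8.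

Right-hand side: one molecule, a six-membered carbon ring running C3, C4, C9, C5, C8, C7.

Bonds the right-hand side has and the left-hand side lacks: C5-C8 and C3-C7, both new. No pair of atoms loses its bond entirely. C3-C4, C5-C9 and C7-C8 each drop to a single bond, and C4-C9 rises to a double bond.

Position of the varied group: directly on an atom whose bonds change. On the left, C8 is one end of the double bond C7-C8. On the right, C8 is a ring carbon bonded to C5 and C7, and it still carries the group, next to the formyl-bearing C7.

The four reaction energies are electronic energies, computed for the gas phase; lower means further towards the negative; at 1.0 kcal/mol or less apart, two reaction energies are too close to call; a reaction energy is, for both members, the difference between the separate, relaxed molecules of the two sides, left-hand side subtracted from right-hand side; the structures of reactants and products were optimised once, at B3LYP-D3(BJ)/def2-SVP, and both levels use them.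

The trifluoromethyl member has a reaction energy of -48.7 kcal/mol at M06-2X/def2-TZVP, the methoxy member one of -36.5 kcal/mol; the two differ by 12.2 kcal/mol, with the trifluoromethyl member the lower.

Taken at ωB97M-V/def2-TZVP, the reaction energy is -50.6 kcal/mol in the trifluoromethyl member's case and -38.9 kcal/mol in the methoxy member's, so that the trifluoromethyl member lies 11.7 kcal/mol lower.

The methoxy member's reaction energy less the trifluoromethyl member's equals the energy of an exchange on paper, in which the methoxy member's reaction runs forwards and the trifluoromethyl member's backwards.

As the level changes, the trifluoromethyl member's reaction energy shifts by -1.9 kcal/mol, the methoxy member's by -2.4 kcal/mol: the difference goes from +12.2 kcal/mol to +11.7 kcal/mol, a change of 0.5 kcal/mol.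

Within the class (3,579 counted pairs from 3,823 reactions), 0.2 kcal/mol is the median size of a difference's change, 2.6 kcal/mol that of a reaction energy's shift; in eight pairs out of ten the change is 0.4 kcal/mol or less; 2,149 pairs can be ranked at M06-2X/def2-TZVP, and at ωB97M-V/def2-TZVP the ranking is unchanged in 2,058, reversed in none and lost, as too close, in 91; this pair was itself counted.

If the pair is a new one of this class, carry the difference at M06-2X/def2-TZVP over unchanged; eight times out of ten the difference at ωB97M-V/def2-TZVP lies within 0.4 kcal/mol of that; the ranking is kept in 2,058 of 2,149 ranked pairs; single reaction energies are shifted at least twice as much, 2.6 kcal/mol against 0.2 kcal/mol in the median; agreement between the two settings is counted; the accuracy of either level is a separate matter.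

This pair's own difference changes by 0.5 kcal/mol between the two settings, outside the rule's 0.4 kcal/mol; the ranking is the same both times: the trifluoromethyl member lies lower at M06-2X/def2-TZVP and at ωB97M-V/def2-TZVP.

How often such an estimate holds was counted on some computed cases of the class; for further cases it may hold less often.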